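The forecaster could see the structures and was told which bonds change; it could see no number from the calculation. The reaction as drawn is `C/[CH:6]=[C:5](/O)[C:3](O)(O)[CH:9]=O>>C[C@@H:6]([CH:9]=O)[C:5](O)=[C:3](O)O`.

What can be read off the drawing? C3 carries two hydroxyl groups and the formyl carbon C9. C5 carries a hydroxyl group and is doubly bonded to C6, which bears a methyl group. In the product C9 sits on C6. C3-C9 breaks and C9-C6 forms, while C3-C5 rises to a double bond and C5-C6 drops to a single bond.

How high should the barrier be? The forecaster reasoned that carrying C9 across the three carbons C3, C5 and C6 would be electronically demanding. It argued that the substituents should help. The two hydroxyl groups on C3 should push electron density toward the developing double bond and toward the formyl carbon, whose carbonyl oxygen could accept it. The hydroxyl group on C5 should support the three-carbon system, and C6 should welcome the formyl carbon as a nucleophilic enol end. The forecaster concluded that this push and pull would bring the barrier under that of an unassisted shift.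

What should the transition state look like? The forecaster judged the two ends of the step to be close in energy. With such ends and a carbon bridging them, the transition state should be roughly symmetric. It reasoned that the methyl group on C6 would keep the arriving carbon slightly further from C6, so C9 should stand a bit closer to C3. It concluded that the transition state would be central and that the forming bond would be the longer of the two.

Now the energy of the step. Energies are given in electronic energy at M06-2X/def2-TZVP//B3LYP-D3(BJ)/def2-SVP in the gas phase, unless something else is named, and a barrier is counted from the minimum at the reactant end of the path. The calculation prices the same saddle point three ways. With the saddle point and the minima on both sides kept as optimised at B3LYP-D3(BJ)/def2-SVP, the barrier in electronic energy above the minimum at the reactant end of the path in the gas phase comes to 40.7 kcal/mol at B3LYP-D3(BJ)/def2-SVP, 42.3 kcal/mol at ωB97M-V/def2-TZVP and 41.9 kcal/mol at M06-2X/def2-TZVP. The blind forecast of 38.0 kcal/mol for the barrier in electronic energy above the minimum at the reactant end of the path at M06-2X/def2-TZVP//B3LYP-D3(BJ)/def2-SVP in the gas phase lies 3.9 kcal/mol under the calculated value. Across the whole step the computed result is a reaction energy of -1.9 kcal/mol in electronic energy between the minima at the two ends of the path at M06-2X/def2-TZVP//B3LYP-D3(BJ)/def2-SVP in the gas phase.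

Does anything stop on the way from one end to the other? The path has a single stage, with a single imaginary frequency of 687i cm-1 at the saddle point.

What lengths do the two bonds take there? In the optimised structures the bond being made shows C9-C6 measuring 1.51 Å at the product end of the path and C9-C6 measuring 1.82 Å at the transition state. The forecast of 2.15 Å for C9-C6 is 0.33 Å longer than the calculated value. For the bond being broken, the computed geometry has C3-C9 measuring 1.54 Å at the reactant end of the path and C3-C9 measuring 1.76 Å at the transition state. The forecast of 2.05 Å for C3-C9 is 0.29 Å longer than the calculated value.

How far has each bond come at the saddle point? By bond order is meant the Wiberg bond order in the IAO basis, by charge the IAO charge, at B3LYP-D3(BJ)/def2-SVP. The two bonds that carry the shift show C9-C6 with a bond order of 0.61 at the transition state and C3-C9 with a bond order of 0.62. Along the chain of carbons stand C3-C5 with a bond order of 1.03 and C5-C6 with a bond order of 1.17. Measured against the two ends of the path, C9-C6 has made 61% of its change in bond order, and C3-C9 has made 34% of its change in bond order. In the motion across the saddle point, C9-C6 makes up 60% of the stretching of the two forming and breaking bonds in the imaginary mode, and C3-C9 makes up 40% of the stretching of the two forming and breaking bonds in the imaginary mode. For the pair as a whole the calculation reports a synchronicity of 0.71 at the transition state. On average the two forming and breaking bonds stand at 47% of their change in bond order at the transition state. The blind forecast that the transition state would be central holds: the transition state is central.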